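Start where nothing has happened yet: two separate molecules, `CC(=O)[C:4](C)=[N+:2]=[N-:6]` and `Cl[C:7]#[CH:3]`. The first is a diazo compound. Its carbon C4 carries a methyl group and an acetyl group and is drawn with a double bond to N2, which bears the formal positive charge; the end nitrogen N6 bears the negative one. The second is chloroacetylene, with the chlorine on C7 and a hydrogen on C3.

The product is `CC(=O)[C@:4]1(C)[N:2]=[N:6][CH:3]=[C:7]1Cl`, a ring of five atoms in which C4 has become a carbon with four different neighbours. Reading the two drawings against each other gives the list of changes. C4-C7 forms. N6-C3 forms. C4-N2 drops to a single bond, and the triple bond C7-C3 is drawn as a double bond in the ring. So the chlorine-bearing carbon ends up next to the carbon with the methyl and acetyl groups, and the hydrogen-bearing carbon ends up on nitrogen.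

At the saddle point the reacting atoms form a ring of five atoms, and the acetyl side is s-trans there.

Three things are open for somebody who wants to use this cycloaddition. How high is the barrier? Where along the path does the transition state sit? And do the bond changes come in one go, or is there a pause between them?

Two conventions come in ahead of the numbers. To begin with, bond orders are Wiberg bond orders in the IAO basis. For the energies, what follows is electronic energy at B3LYP-D3(BJ)/def2-SVP in the gas phase wherever nothing else is named, with each barrier counted from the complex of the two partners.

Now walk along the path from the reactant end. The thing to look at on the climb is the pair of gaps that have to close, carbon to carbon on one side and nitrogen to carbon on the other. In the calculation, at 25% of the stretch of the path in which the bonds change the electronic energy at B3LYP-D3(BJ)/def2-SVP in the gas phase is 18.0 kcal/mol above the complex of the two partners, with C4-C7 at 2.36 Å (bond order 0.20), N6-C3 at 2.31 Å (0.21).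

Next comes the top of the hill and the question of its place. On that, the transition state lies at 31% of the stretch of the path in which the bonds change. As a verdict on its character, judged by how far the bond changes have come, the transition state is early.

The height itself is what decides whether the reaction is worth trying. The path's own top corresponds to a barrier in electronic energy above the complex of the two partners at B3LYP-D3(BJ)/def2-SVP in the gas phase that comes to 18.6 kcal/mol. A single-point energy on the same geometries yields a barrier in electronic energy above the complex of the two partners at ωB97M-V/def2-TZVP//B3LYP-D3(BJ)/def2-SVP in the gas phase that comes to 20.8 kcal/mol.

What about the shape of the route beyond the top? The computed bond orders say that along the path the bonds change in one stage. For each of the two new bonds there is a midpoint to note. On the carbon side, C4-C7 is half changed at 47% of the stretch of the path in which the bonds change. On the nitrogen side, N6-C3 is half changed at 53% of that stretch.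

What remains is the product end, where the ring is to be checked: are the two new links at ordinary bond lengths, and where does the energy stand relative to the starting complex? Near the end of the stretch, at 97% of the stretch of the path in which the bonds change the electronic energy at B3LYP-D3(BJ)/def2-SVP in the gas phase is 38.3 kcal/mol below the complex of the two partners, with C4-C7 at 1.56 Å (bond order 0.95), N6-C3 at 1.56 Å (1.01).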